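I start with what is drawn. The reactant is `C[C:2](C)=[N:7]O[CH:9]=[O:4]`. C2 carries two methyl groups and is doubly bonded to N7. N7 is joined to an oxygen, and that oxygen is joined to C9. C9 bears one hydrogen and a double bond to O4. I have two double bonds in one chain, linked through a single oxygen atom.

Now the product, `C[C:2]1(C)[O:4][C@H:9]2O[N:7]21`. N7 is now attached to C9, so the C9-N7 bond forms. O4 is now attached to C2, so the C2-O4 bond forms. That makes two new bonds. C9-O4 drops to a single bond. C2-N7 drops to a single bond. Nothing breaks outright. As drawn, the product holds two fused rings that share the bond between N7 and C9.

At the saddle point the reacting atoms C2, N7, C9 and O4 form a ring of four atoms. I note that and move on.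

Before any energy I fix the convention: unless something else is named, an energy here is an electronic energy at B3LYP-D3(BJ)/def2-SVP in the gas phase, and a barrier is counted from the minimum at the reactant end of the path. The saddle point and the minima on both sides were optimised at B3LYP-D3(BJ)/def2-SVP. I take that as my reference.

What do I want to know? How high is the barrier at the geometry's own level? What does each of the other levels give for it? What does the dispersion term do to it?

I take the barriers in one go: with the saddle point and the minima on both sides kept as optimised at B3LYP-D3(BJ)/def2-SVP, the barrier in electronic energy above the minimum at the reactant end of the path in the gas phase comes to 67.5 kcal/mol at B3LYP-D3(BJ)/def2-SVP, 67.8 kcal/mol at B3LYP/def2-SVP, 66.2 kcal/mol at M06-2X/def2-TZVP and 64.5 kcal/mol at ωB97M-V/def2-TZVP.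

The reaction energies come next. At the geometry's own level I find a reaction energy of 41.8 kcal/mol in electronic energy between the minima at the two ends of the path at B3LYP-D3(BJ)/def2-SVP in the gas phase. Next I write down a reaction energy of 41.8 kcal/mol in electronic energy between the minima at the two ends of the path at B3LYP/def2-SVP//B3LYP-D3(BJ)/def2-SVP in the gas phase. The third level yields a reaction energy of 34.9 kcal/mol in electronic energy between the minima at the two ends of the path at M06-2X/def2-TZVP//B3LYP-D3(BJ)/def2-SVP in the gas phase. The fourth yields a reaction energy of 35.4 kcal/mol in electronic energy between the minima at the two ends of the path at ωB97M-V/def2-TZVP//B3LYP-D3(BJ)/def2-SVP in the gas phase.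

Now the shifts, in the same order of levels. For the dispersion term, at B3LYP-D3(BJ)/def2-SVP, in electronic energy, the D3(BJ) dispersion term moves the barrier, counted from the minimum at the reactant end of the path, by 0.4 kcal/mol, which counts as about the same. Set against B3LYP-D3(BJ)/def2-SVP, M06-2X/def2-TZVP//B3LYP-D3(BJ)/def2-SVP lowers the barrier, counted from the minimum at the reactant end of the path, by 1.2 kcal/mol, both in electronic energy in the gas phase. Set against B3LYP-D3(BJ)/def2-SVP, ωB97M-V/def2-TZVP//B3LYP-D3(BJ)/def2-SVP lowers the barrier, counted from the minimum at the reactant end of the path, by 3.0 kcal/mol, both in electronic energy in the gas phase.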